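`Fc1cccc([N:9]=[N+:7]=[N-:2])c1.C[C:4](C)=[CH2:5]`

Take the two bonds that have to be made, N9-C4 and N2-C5, and read them off the reaction as drawn: `Fc1cccc([N:9]=[N+:7]=[N-:2])c1.C[C:4](C)=[CH2:5]>>C[C:4]1(C)[N:9](c2cccc(F)c2)[N:7]=[N:2][CH2:5]1`. As drawn, from left to right, this step is a 1,3-dipolar cycloaddition of an azide to an alkene. What are the two molecules? The one on the left is the azide: a chain of three nitrogens, N9, N7 and N2, with a formal plus charge on the middle atom N7 and a formal minus charge on the end atom N2. N9 is the nitrogen bonded to the benzene ring, and a fluorine stands meta to that point of attachment. The partner is an alkene with a methylene end, C5, and a carbon, C4, that carries two methyl groups. Which drawn bonds have to give way for the new ones? You can see two: N9-N7 drops to a single bond, and C4-C5 drops to a single bond. And what do you have on the right? The product is a five-membered ring, running N9, N7, N2, C5, C4, and it carries no formal charge. The barriers told here are electronic energies, all at B3LYP-D3(BJ)/def2-SVP; as its zero a barrier has the separated molecules; every structure stays as optimised in the gas phase; a solvent model changes the energy alone. The barrier of this step is 13.7 kcal/mol in a conductor-like polarizable continuum model of acetonitrile, 12.5 kcal/mol in the SMD (solvation model based on density) continuum model of acetonitrile, and the shift is -1.2 kcal/mol. Taking the 647 counted steps of the class together, the same change of model shifts the barrier by -1.4 kcal/mol in the median, and by -1.7 kcal/mol to -1.0 kcal/mol in eight of ten; this step is one of the counted; it lies within that span. Turning to a further step of this class, the barrier in the SMD model of acetonitrile is estimated as the one in the conductor-like model of acetonitrile less 1.4 kcal/mol, plus or minus 0.4 kcal/mol, the span's greatest distance from the median; the margin is on the shift alone, not on how true either model is. Worked through for this step, 13.7 kcal/mol less 1.4 kcal/mol equals 12.3 kcal/mol; computed in the SMD model of acetonitrile, the barrier is 12.5 kcal/mol, a distance of 0.2 kcal/mol, inside the margin; with nothing taken off the gap would be 1.2 kcal/mol.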